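The bonds that have to be made and broken can be read straight from the drawing: `Cl[C:7](=[CH2:8])[CH:5]=[O:4].C1CO[CH:1]=[CH:3]C1>>Cl[C:7]1=[CH:5][O:4][C@@H:1]2OCCC[C@@H:3]2[CH2:8]1`. Two bonds form, C8-C3 and O4-C1. Neither partner loses a bond outright, and the other four changes are changes of order. In the cyclic enol ether, C3-C1 drops to a single bond. In the unsaturated aldehyde, C5-O4 drops to a single bond and C8-C7 drops to a single bond, while C7-C5 rises to a double bond.

Walk along the aldehyde from O4 through C5 and C7 to C8. The two ends of this four-atom chain are the atoms that take on new partners, and the double bond moves to the middle of the chain. The other partner offers C1 and C3. C1 carries the ring oxygen, and C3 carries a ring methylene. As drawn, O4 goes to C1, and C8, the methylene end of the aldehyde, goes to C3. That leaves C1 with two oxygens on it, the ring oxygen and O4. The chlorine stays on C7, which is now part of the new double bond, and C5 keeps its hydrogen. The aldehyde group is gone, and an enol ether stands in its place. The product has two six-membered rings that share the C3-C1 bond. One is the old ring with its own oxygen, and the other is new, built from O4, C5, C7, C8, C3 and C1. Both C1 and C3 are stereocentres in the product as drawn. At the saddle point the reacting atoms form a ring of six atoms, and the transition state is exo.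

No structure was relaxed in a solvent: each number there rests on single points at the gas-phase geometries and is set against the gas phase; energies are electronic, at B3LYP-D3(BJ)/def2-SVP, the barrier counted from the complex of the two partners; 0.5 kcal/mol or less counts as about the same. In the calculation, this step has a barrier of 22.7 kcal/mol in the gas phase. Acetonitrile lowers the barrier by 4.0 kcal/mol in the conductor-like model and lowers it by 4.4 kcal/mol in SMD. Toluene lowers the barrier by 2.1 kcal/mol in the conductor-like model and lowers it by 2.1 kcal/mol in SMD. In the conductor-like model the barrier comes out 1.9 kcal/mol lower in acetonitrile than in toluene. Charges are IAO charges. The labelled atoms are O4, C5, C7 and C8 of the aldehyde and C1 and C3 of the enol ether; at them C8-C3 and O4-C1 form, C3-C1, C8-C7 and C5-O4 each drop to a single bond, and C7-C5 rises to a double bond. Signs aside, the labelled atoms bear about as much charge at the transition state as at the reactant end of the path. Of every 100 steps computed alike whose labelled atoms bear about as much charge, signs aside, at the transition state, acetonitrile in the conductor-like model lowers the barrier in 51, leaves it about the same in 33 and raises it in 16: this step is one of the 51 with the lower barrier; in SMD acetonitrile lowers this step's barrier.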